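The methylsulfonyl member: `[CH2:8]=[N+:1]=[N-:4].CS(=O)(=O)/[CH:2]=[CH:5]/C>>CS(=O)(=O)[C@@H:2]1[CH2:8][N:1]=[N:4][C@H:5]1C`
The methyl member: `[CH2:8]=[N+:1]=[N-:4].C/[CH:2]=[CH:5]/C>>C[C@H:2]1[CH2:8][N:1]=[N:4][C@@H:5]1C`
Each of the two reactions drawn here, read from left to right, is a 1,3-dipolar cycloaddition of a diazo compound to an alkene.

The single change between the two structures is the group on C2: a methylsulfonyl group in the methylsulfonyl member, a methyl group in the methyl member. That group sits directly on a reacting atom, and C2 gains a new bond in both members. The methylsulfonyl group is attached through sulfur, which also carries two oxygens and a methyl.

Everything else is shared. Diazomethane is the same molecule in both: C8, a methylene end, is double-bonded to N1, and N1 is double-bonded to N4, with a formal plus charge on N1 and a formal minus charge on N4. The other molecule is an alkene with its double bond between C2 and C5, drawn trans. C2 and C5 each have one hydrogen, and C5 carries a methyl group in both members.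

Two bonds form: C8-C2 and N4-C5. As drawn, no bond breaks outright. C8-N1 drops to a single bond, and C2-C5 drops to a single bond.

Each product is a five-membered ring running C2, C8, N1, N4, C5, with a double bond between N1 and N4 and no formal charges. C2 and C5 are neighbouring ring atoms, each with a defined configuration, and each keeps its substituent.

The two barriers have one kind of zero: the separated molecules; one set of geometries, from B3LYP-D3(BJ)/def2-SVP, serves both kinds of energy, and the harmonic frequencies come from there too; every barrier below is computed at B3LYP-D3(BJ)/def2-SVP in the gas phase; which barrier is the lower is said only for gaps over 1.0 kcal/mol; zero-point-corrected means that the zero-point energy of the harmonic vibrations is added to the electronic energy. The methylsulfonyl member's barrier stands at 5.1 kcal/mol and the methyl member's at 15.4 kcal/mol in electronic energy: the two lie 10.3 kcal/mol apart, and the methylsulfonyl member has the lower barrier. In the zero-point-corrected energy the barrier is 7.3 kcal/mol for the methylsulfonyl member and 17.3 kcal/mol for the methyl member, a gap of 10.0 kcal/mol with the methylsulfonyl member as the lower. The barriers move by +2.2 kcal/mol for the methylsulfonyl member and by +1.9 kcal/mol for the methyl member between electronic energy and the zero-point-corrected energy; the methyl member's barrier less the methylsulfonyl member's makes a gap of +10.3 kcal/mol before the change and of +10.0 kcal/mol after, a move of 0.3 kcal/mol. With 122 pairs of 139 reactions of this class counted, the median size of a barrier's move is 1.9 kcal/mol, that of a gap's move 0.2 kcal/mol; 0.3 kcal/mol or less holds for eight of ten gaps; counted over the 102 pairs whose gap is called in electronic energy: the same order in the zero-point-corrected energy in 102, the other order in none, too close to call in none; this pair is among those counted. When a further pair of the class is taken up, take the gap in electronic energy as the estimate of the gap in the zero-point-corrected energy, usually to within 0.3 kcal/mol; against a gap's 0.2 kcal/mol, a barrier's own median move is 1.9 kcal/mol: twice as much or more; these numbers are on the change of the kind of energy alone, not on how true the harmonic treatment is. This pair's own move of the gap, 0.3 kcal/mol, lies within the 0.3 kcal/mol of eight in ten; the order of the two holds, with the methylsulfonyl member the lower in electronic energy as in the zero-point-corrected energy.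

How often such an estimate holds was counted on some computed cases of the class; for further cases it may hold less often.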